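Which groups sit on the reacting atoms of `C[CH:6]=[N+:4]=[N-:1].C[Si](C)(C)CC[C:2]#[CH:3]>>C[Si](C)(C)CC[C:2]1=[CH:3][N:1]=[N:4][C@H:6]1C`? C6 carries a methyl group and one hydrogen, and N4 links it to the terminal N1. C2 carries a two-carbon chain that ends in a trimethylsilyl group, and C3 carries one hydrogen.

What must change? C6-C2 and N1-C3 form, so the two molecules close a ring of five atoms: C2, C3, N1, N4 and C6. C2-C3 drops to a double bond, and C6-N4 drops to a single bond. C6 ends up as a stereocentre bearing its methyl group and one hydrogen. The step drawn here, read from left to right, is a 1,3-dipolar cycloaddition of a diazo compound to an alkyne.

What should the energies look like, judged from the structures alone? The forecaster judged the barrier from the alkyne, and it reasoned that no strong acceptor would polarise that triple bond. The forecaster expected a downhill reaction because a triple bond and a cumulated diazo unit would give way to two new sigma bonds, a ring double bond and an azo group. The forecaster assumed that closing the unsaturated ring would cost little energy.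

How high is the climb, then? What follows is electronic energy at ωB97M-V/def2-TZVP on geometries from B3LYP-D3(BJ)/def2-SVP in the gas phase, with each barrier counted from the separated molecules, wherever nothing else is named. On that count the calculation finds a barrier of 15.8 kcal/mol at ωB97M-V/def2-TZVP//B3LYP-D3(BJ)/def2-SVP in the gas phase, in electronic energy, above the separated molecules. The blind forecast of 19.0 kcal/mol for the barrier in electronic energy above the separated molecules at ωB97M-V/def2-TZVP//B3LYP-D3(BJ)/def2-SVP in the gas phase turned out 3.2 kcal/mol too high.

What becomes of that number when other kinds of energy replace the bare electronic one? With zero-point energy the step has a barrier of 16.9 kcal/mol at ωB97M-V/def2-TZVP//B3LYP-D3(BJ)/def2-SVP in the gas phase, in electronic energy with zero-point energy, above the separated molecules. Enthalpy shows a barrier of 16.3 kcal/mol at ωB97M-V/def2-TZVP//B3LYP-D3(BJ)/def2-SVP in the gas phase, in enthalpy, above the separated molecules. Harmonic free energy brings a barrier of 29.1 kcal/mol at ωB97M-V/def2-TZVP//B3LYP-D3(BJ)/def2-SVP in the gas phase, in free energy (harmonic, 1 atm), above the separated molecules. Treating the low modes after Grimme brings a barrier of 29.9 kcal/mol at ωB97M-V/def2-TZVP//B3LYP-D3(BJ)/def2-SVP in the gas phase, in free energy (low modes after Grimme, 1 atm), above the separated molecules.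

How does the standard state enter? The standard state of a free energy for dissolved species is a reference concentration of a mole in every litre, taken in place of a reference pressure. Under that convention the harmonic free energy comes to a barrier of 27.2 kcal/mol at ωB97M-V/def2-TZVP//B3LYP-D3(BJ)/def2-SVP in the gas phase, in free energy (harmonic, 1 M), above the separated molecules. The low-mode treatment after Grimme comes to a barrier of 28.0 kcal/mol at ωB97M-V/def2-TZVP//B3LYP-D3(BJ)/def2-SVP in the gas phase, in free energy (low modes after Grimme, 1 M), above the separated molecules.

From where is the climb counted? So far the zero has been the separated molecules. From the other zero the electronic energy shows a barrier of 18.7 kcal/mol at ωB97M-V/def2-TZVP//B3LYP-D3(BJ)/def2-SVP in the gas phase, in electronic energy, above the complex of the two partners. The free energy with low modes after Grimme shows a barrier of 21.1 kcal/mol at ωB97M-V/def2-TZVP//B3LYP-D3(BJ)/def2-SVP in the gas phase, in free energy (low modes after Grimme, 1 atm), above the complex of the two partners.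

Where does the step lead? The step has a -55.8 kcal/mol reaction energy at ωB97M-V/def2-TZVP//B3LYP-D3(BJ)/def2-SVP in the gas phase, in electronic energy, between the minima at the two ends of the path. The calculation gives a -52.3 kcal/mol reaction energy at B3LYP-D3(BJ)/def2-SVP in the gas phase, in electronic energy, between the minima at the two ends of the path. The molecules show a -59.5 kcal/mol reaction energy at ωB97M-V/def2-TZVP//B3LYP-D3(BJ)/def2-SVP in the gas phase, in electronic energy, between the separate, relaxed molecules of the two sides. The blind forecast of -50.0 kcal/mol for the reaction energy in electronic energy between the separate, relaxed molecules of the two sides at ωB97M-V/def2-TZVP//B3LYP-D3(BJ)/def2-SVP in the gas phase turned out 9.5 kcal/mol too high.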